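The reactant `[H]/N=[C:1](\[OH:2])[C:3](C)(C)[C:8](N)=O` is built around a quaternary carbon, C3. C3 carries two methyl groups, the imidic carbon C1 and the amide carbon C8. C1 is doubly bonded to an imino nitrogen and bears the hydroxyl oxygen O2. C8 bears a carbonyl oxygen and an amino group. The products are `C[C:3](C)=[C:1]=N` and `N[C:8](=O)[OH:2]`. Reading one side against the other, C8-O2 forms, while C3-C8 breaks and C1-O2 breaks. The hydroxyl group therefore moves as a whole from C1 to C8, and the two fragments part at C3. The atoms C1, O2, C8 and C3 make up the ring of four atoms at the transition state.

From the structures alone, the forecaster reasoned that a transfer across four centres should be costly, because the orbitals were thought to align poorly and the migrating oxygen would have to be partly bonded to two carbons at once. The forecaster judged C8 to be electrophilic, so that O2 could begin to add to it as a nucleophile. It reasoned that C8 would become roughly tetrahedral while C3-C8 would still be close to its starting length. C8-O2 was therefore expected to change before C3-C8. The forecaster pictured an associative stage and then a fragmentation stage along one path, so it expected two stages. The transition state was expected to be central, since the forecaster thought that bond breaking would remain to be done there. The methyl groups and the imino nitrogen were thought to help in a limited way, so the barrier was expected to stay in the range of four-centre rearrangements.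

Following the path requires two conventions. For the energies, the level is B3LYP-D3(BJ)/def2-SVP in the gas phase and the energies are given in electronic energy, unless something else is named; a barrier is counted from the minimum at the reactant end of the path. For the bonds, the bond orders are of Wiberg's kind, in the IAO basis.

The place to look on the reactant side is the gap between O2 and C8, set against the two bonds that must go: at 24% of the stretch of the path in which the bonds change the electronic energy at B3LYP-D3(BJ)/def2-SVP in the gas phase is 42.9 kcal/mol above the minimum at the reactant end of the path, with C8-O2 at 2.06 Å (bond order 0.11), C3-C8 at 1.58 Å (0.88), C1-O2 at 1.58 Å (0.83).

The next question is where the top of the path lies. In the calculation the transition state lies at 62% of the stretch of the path in which the bonds change. On that position, the blind forecast that the transition state would be central holds: judged by how far the bond changes have come, the transition state is central. The height of the saddle point comes out as an 83.2 kcal/mol barrier in electronic energy above the minimum at the reactant end of the path at B3LYP-D3(BJ)/def2-SVP in the gas phase. A single-point energy on the same geometry gives an 81.9 kcal/mol barrier in electronic energy above the minimum at the reactant end of the path at ωB97M-V/def2-TZVP//B3LYP-D3(BJ)/def2-SVP in the gas phase. The blind forecast of 48.0 kcal/mol for the barrier in electronic energy above the minimum at the reactant end of the path at B3LYP-D3(BJ)/def2-SVP in the gas phase came out 35.2 kcal/mol too low.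

How do the three bonds share out the path? Each can be placed by its midpoint. For the bond from the imidic carbon to oxygen, C1-O2 reaches half of its change at 44% of the stretch of the path in which the bonds change. For the new bond, C8-O2 reaches half of its change at 56% of that stretch, and for the carbon-carbon bond, C3-C8 reaches half of its change at 73% of that stretch. Now the sequence: the blind forecast that C8-O2 would change before C3-C8 along the path holds: along the path C8-O2 changes before C3-C8. The other breaking bond can be set against the carbon-carbon bond as well, and along the path C1-O2 changes before C3-C8. The blind forecast that the path would run in two stages does not hold: the path has a single stage.

What remains is the product end, where the thing to inspect is whether O2 sits on C8 and how the two fragments stand apart: at 100% of the stretch of the path in which the bonds change the electronic energy at B3LYP-D3(BJ)/def2-SVP in the gas phase is 54.0 kcal/mol above the minimum at the reactant end of the path, with C8-O2 at 1.39 Å (bond order 0.97), C3-C8 at 2.30 Å (0.09), C1-O2 at 2.46 Å (0.02).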